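The groups around the reacting atoms can be read straight from the drawing: `N#Cc1cccc(-[c:6]2[n:7][n:4][cH:8][n:1][n:9]2)c1.C[C:10]#[CH:5]>>C[C:10]1=[CH:5][C@@:6]2(c3cccc(C#N)c3)[N:7]=[N:4][C@@H:8]1[N:1]=[N:9]2`. The first molecule has a ring of four nitrogen atoms and two carbon atoms. C6 bears a phenyl ring with a cyano group in the meta position, and C8 bears only hydrogen. C6 stands between N7 and N9, and C8 stands between N4 and N1. In the second molecule, C10 carries the methyl group and C5 carries hydrogen.

The step drawn here, read from left to right, is a Diels-Alder reaction of an azine with an alkyne.

Which bonds change? C6-C5 forms and C8-C10 forms, so a bridge spans the ring across C6 and C8. N7-N4 and N9-N1 rise to double bonds, and C5-C10 drops from a triple to a double bond.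

What should this cost, and what should it release? The forecaster reasoned that the four ring nitrogens pull density out of the ring. It reasoned that the cyano group should lower the empty frontier orbital further. The methyl group on C10 was thought to raise the filled frontier orbital of the alkyne a little. The forecaster expected the alkyne to react sluggishly because its linear geometry must bend. It expected the cyano-bearing aryl group to bring the barrier down somewhat from that of an unsubstituted aryl ring. The forecaster reasoned that two strong carbon-carbon bonds would replace two pi bonds. It expected a clearly downhill step on the electronic surface.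

How high is the climb? Unless something else is named, barriers are counted from the separated molecules and given in electronic energy, in the gas phase, at ωB97M-V/def2-TZVP//B3LYP-D3(BJ)/def2-SVP. The climb to the saddle point comes to a 17.1 kcal/mol barrier at ωB97M-V/def2-TZVP//B3LYP-D3(BJ)/def2-SVP in the gas phase, in electronic energy, above the separated molecules. As to its height, the blind forecast of 19.0 kcal/mol for the barrier in electronic energy above the separated molecules at ωB97M-V/def2-TZVP//B3LYP-D3(BJ)/def2-SVP in the gas phase lies 1.9 kcal/mol over the calculated value and counts as a hit.

Does the starting point matter? A second zero is the complex of the two partners. From there the count gives a 22.3 kcal/mol barrier at ωB97M-V/def2-TZVP//B3LYP-D3(BJ)/def2-SVP in the gas phase, in electronic energy, above the complex of the two partners.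

What do other levels give for the same saddle point? On the geometries optimised at B3LYP-D3(BJ)/def2-SVP, the saddle point's and those of the minima on both sides, the barrier in electronic energy above the separated molecules in the gas phase comes to 14.1 kcal/mol at B3LYP-D3(BJ)/def2-SVP, 17.4 kcal/mol at M06-2X/def2-TZVP, 19.5 kcal/mol at ωB97X-D/def2-TZVP and 17.1 kcal/mol at ωB97M-V/def2-TZVP. Two shifts measure the distance from the geometry's own level. In electronic energy in the gas phase, the change from B3LYP-D3(BJ)/def2-SVP to M06-2X/def2-TZVP//B3LYP-D3(BJ)/def2-SVP raises the barrier, counted from the separated molecules, by 3.3 kcal/mol. Likewise, in electronic energy in the gas phase, the change from B3LYP-D3(BJ)/def2-SVP to ωB97X-D/def2-TZVP//B3LYP-D3(BJ)/def2-SVP raises the barrier, counted from the separated molecules, by 5.4 kcal/mol.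

Where does the step lead? The step has a -37.0 kcal/mol reaction energy at ωB97M-V/def2-TZVP//B3LYP-D3(BJ)/def2-SVP in the gas phase, in electronic energy, between the separate, relaxed molecules of the two sides. The blind forecast of -30.0 kcal/mol for the reaction energy in electronic energy between the separate, relaxed molecules of the two sides at ωB97M-V/def2-TZVP//B3LYP-D3(BJ)/def2-SVP in the gas phase lies 7.0 kcal/mol over the calculated value. The path has a -31.8 kcal/mol reaction energy at ωB97M-V/def2-TZVP//B3LYP-D3(BJ)/def2-SVP in the gas phase, in electronic energy, between the minima at the two ends of the path. The path also shows a -28.6 kcal/mol reaction energy at B3LYP-D3(BJ)/def2-SVP in the gas phase, in electronic energy, between the minima at the two ends of the path.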